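The exam question asks what path the step `C[C:3]1=[C:6](C2CC2)[O:10][C:1](=[O:2])[C:9]1=[O:8]>>C[C:3]([C:6](C1CC1)=[O:10])=[C:9]=[O:8].[C-:1]#[O+:2]` takes, and where on that path its transition state stands.

The answer starts from the structures as drawn. The reactant `C[C:3]1=[C:6](C2CC2)[O:10][C:1](=[O:2])[C:9]1=[O:8]` holds a five-membered ring with one oxygen atom in it. C3 carries a methyl group. C6, its neighbour across the ring double bond, carries a cyclopropyl group and is bonded to the ring oxygen O10. C1 and C9 are the two adjacent carbonyl carbons of the ring, C1 bearing O2 and C9 bearing O8, and C1 sits between O10 and C9. As drawn, from left to right, this step is a loss of carbon monoxide from a furan-2,3-dione to an alpha-oxoketene.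

Comparing the two sides of the arrow, C1 leaves the ring with O2, so two bonds break, O10-C1 and C1-C9. Apart from its cyclopropyl group, the open-chain species `C[C:3](=[C:9]=[O:8])[C:6](=[O:10])C1CC1` has no ring. In it, O10-C6 rises to a double bond, C9-C3 rises to a double bond, and C3-C6 drops to a single bond, while in the departing carbon monoxide C1-O2 rises to a triple bond. The methyl group stays on C3, the cyclopropyl group stays on C6, and O8 stays on C9. The other species, `[C-:1]#[O+:2]`, holds only C1 and O2.

What follows is electronic energy at B3LYP-D3(BJ)/def2-SVP in the gas phase wherever nothing else is named, with each barrier counted from the minimum at the reactant end of the path, and the bond orders are of Wiberg's kind, in the IAO basis.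

The path is now followed from the reactant end. The atom to watch is C1, with its bonds O10-C1 and C1-C9: at 51% of the stretch of the path in which the bonds change the electronic energy at B3LYP-D3(BJ)/def2-SVP in the gas phase is 31.5 kcal/mol above the minimum at the reactant end of the path, with O10-C1 at 2.09 Å (bond order 0.23), C1-C9 at 2.13 Å (0.32).

How high is the barrier? The calculation gives a 31.5 kcal/mol barrier in electronic energy above the minimum at the reactant end of the path at B3LYP-D3(BJ)/def2-SVP in the gas phase, beside a 30.5 kcal/mol barrier in electronic energy above the minimum at the reactant end of the path at ωB97M-V/def2-TZVP//B3LYP-D3(BJ)/def2-SVP in the gas phase.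

Where does the transition state lie? The transition state lies at 53% of the stretch of the path in which the bonds change, and judged by how far the bond changes have come, the transition state is late.

Do O10-C1 and C1-C9 change together or one after the other? Along the path the bonds change in one stage, and along the path C1-C9 lags behind O10-C1. O10-C1 is half changed at 26% of the stretch of the path in which the bonds change, and C1-C9 is half changed at 42% of that stretch.

Next, the atom to look at is again C1, with O10-C1 and C1-C9: at 99% of the stretch of the path in which the bonds change the electronic energy at B3LYP-D3(BJ)/def2-SVP in the gas phase is 27.2 kcal/mol above the minimum at the reactant end of the path, with O10-C1 at 2.48 Å (bond order 0.07), C1-C9 at 2.74 Å (0.04).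

At 99% of that stretch the path is not yet at its end: the energy there lies 5.5 kcal/mol above the minimum at the product end of the path. The step has a reaction energy in electronic energy between the minima at the two ends of the path at B3LYP-D3(BJ)/def2-SVP in the gas phase that comes to 21.7 kcal/mol.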